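`C/[N:4]=[N+:8](\C)[N-:2]C(=O)C(F)(F)F.C1CC1[CH:9]=[CH2:7]>>C[N:4]1[N:8](C)[N:2](C(=O)C(F)(F)F)[C@H:9](C2CC2)[CH2:7]1`

`C/[N:4]=[N+:8](\C)[N-:2]C(=O)C(F)(F)F.C[Se][CH:9]=[CH2:7]>>C[Se][C@H:9]1[N:2](C(=O)C(F)(F)F)[N:8](C)[N:4](C)[CH2:7]1`

Read from left to right, both reactions drawn here are of one class: each is a 1,3-dipolar cycloaddition of an azimine to an alkene.

Both reactions start from the same azimine, a chain of three nitrogen atoms, N4, N8 and N2. N4 carries a methyl group and is joined by a double bond to N8, which carries a second methyl group and the formal positive charge. N8 is singly bonded to N2, which carries the formal negative charge and a trifluoroacetyl group. The partner in each reaction is a monosubstituted alkene: the terminal methylene carbon C7 is doubly bonded to C9, and C9 bears one hydrogen and the varied group. Two bonds form in both reactions: N4-C7 at the methylene end of the alkene, and N2-C9 at its substituted carbon. The drawing has no bond that breaks outright; N4-N8 drops to a single bond, and C7-C9 drops to a single bond. The one group that is changed sits on C9, an atom that gains a bond. In the cyclopropyl member it is a three-membered carbon ring attached through one ring carbon, and the alkene is vinylcyclopropane. In the methylseleno member it is a selenium atom bonded to C9 and to a methyl group, and the alkene is methyl vinyl selenide. Each product is a neutral saturated ring of five atoms, N4, N8, N2, C9 and C7, with methyl groups on N4 and N8, the trifluoroacetyl group on N2 and the varied group on C9.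

A gap is called only where it is larger than 1.0 kcal/mol; a barrier means, for both members, the height above the separated molecules; the level B3LYP-D3(BJ)/def2-SVP and the gas phase hold for every barrier here; no structure is optimised anew for the other kind of energy: geometries and harmonic frequencies are those of B3LYP-D3(BJ)/def2-SVP; 298.15 K and 1 atm, ideal gas, are the conditions of the free energies; two freely moving molecules have become one body at the saddle point, which trades translation and rotation for vibration, and the free energy counts this trade where the electronic energy does not. In electronic energy the barrier is 4.0 kcal/mol for the cyclopropyl member and 2.2 kcal/mol for the methylseleno member: the two lie 1.8 kcal/mol apart, and the methylseleno member has the lower barrier. The cyclopropyl member comes to a barrier of 19.2 kcal/mol in free energy, the methylseleno member to one of 17.4 kcal/mol: the methylseleno member has the lower one, by 1.8 kcal/mol. Going from electronic energy to free energy, the barrier of the cyclopropyl member moves by +15.2 kcal/mol, that of the methylseleno member by +15.2 kcal/mol: taken as the methylseleno member's barrier less the cyclopropyl member's, the gap is -1.8 kcal/mol before the change and after, no move to the tenth. Among 189 counted pairs that 162 reactions of the class form, the median size of a barrier's move is 15.6 kcal/mol, that of a gap's move 0.5 kcal/mol; 1.0 kcal/mol or less holds for eight of ten gaps; where the gap is called in electronic energy, in 117 pairs, the order holds in free energy in 98, turns in none and is too close to call in 19; this pair is one of those counted. Turning to a further pair of the class, the gap in free energy is usually found within 1.0 kcal/mol of the gap in electronic energy; a single barrier is another matter: its median move, 15.6 kcal/mol, is at least twice the gap's, 0.5 kcal/mol; these numbers leave aside how near the harmonic treatment comes to the truth. With 0.0 kcal/mol, the move of this pair's gap lies within the 1.0 kcal/mol that eight of ten keep; and the order stands: the lower barrier is the methylseleno member's in electronic energy and in free energy.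

How often such an estimate holds was counted on some computed cases of the class; for further cases it may hold less often.

On the same geometries the more reliable ωB97M-V/def2-TZVP gives electronic barriers of 11.1 kcal/mol for the cyclopropyl member and 9.6 kcal/mol for the methylseleno member.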